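The ethyl member is drawn as `CC/[CH:2]=[N+:8](/C)[CH2-:6].CS[C:4]#[C:1]C>>CC[C@@H:2]1[N:8](C)[CH2:6][C:1](C)=[C:4]1SC`. Its nitrogen compound, `CC/[CH:2]=[N+:8](/C)[CH2-:6]`, has a methylene end at C6 with the formal negative charge, a formal positive charge on N8, and a methyl group on N8. C2 carries one hydrogen and the ethyl group. The alkyne, `CS[C:4]#[C:1]C`, has a methylthio group on C4 and a methyl group on C1, and this same alkyne serves all four members.

Which bonds have to change? In every member C2-C4 forms and C6-C1 forms, and the drawing shows two new bonds with nothing broken outright. The product of the ethyl member, `CC[C@H:2]1[C:4](SC)=[C:1](C)[CH2:6][N:8]1C`, holds a five-membered ring of C2, C4, C1, C6 and N8. C4 and C1 are joined by a triple bond in the alkyne and by a double bond in the ring. In the ethyl member C2-N8 drops to a single bond. The formal charges on N8 and C6 are absent from the product, and C2 is drawn there as a stereocentre. The ring keeps the methylthio group on C4 and the methyl group on C1.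

What differs from member to member? Only the group on C2, and that group stands directly on a reacting atom. C6, at the other end of the nitrogen compound, is the same methylene end throughout. The vinyl member starts from `C=C/C=[N+](\[CH2-])C`, the acetyl member from `C/[N+:8]([CH2-:6])=[CH:2]/[C:5](C)=O`, where C5 is the carbonyl carbon bonded to C2, and the methyl member from `[CH2-:6]/[N+:8](C)=[CH:2]\C`. As drawn, the members fall into two pairs. The ethyl and methyl groups bring only single bonds to C2. The vinyl and acetyl groups each bring a double bond one atom away from C2, a carbon-carbon one in the vinyl group and a carbon-oxygen one in the acetyl group. In both of these, that double bond stands next to the double bond between C2 and N8.

How high should the barriers be, judged from these drawings alone? The forecaster reasoned that the methyl member would be the reference: a small unconjugated molecule that would start high in energy and would reach the transition state most easily. The forecaster thought that the ethyl member would behave the same way electronically and would pay a little for one more carbon to tuck away as the methylthio end of the alkyne approached. It expected that barrier to sit just above the methyl one. The forecaster reasoned that the vinyl group would conjugate with the nitrogen compound and spread the charge at C2 over the extra double bond. That conjugation should lower the starting molecule and should be partly lost at the transition state, so the barrier would come out above both alkyl members. The forecaster expected that the acetyl group would do the same more strongly and would pull charge from C2 onto oxygen. It reasoned that a more stabilised start would have to pay more to localise electrons at C2 and C6 for bond formation; it expected that the acetyl member would have the highest barrier.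

Now the calculation. Unless something else is named, an energy here is an electronic energy at ωB97M-V/def2-TZVP on geometries from B3LYP-D3(BJ)/def2-SVP in the gas phase and a barrier is counted from the separated molecules. On the height of the four barriers, the blind forecast that the barriers would rise in the order the methyl member, the ethyl member, the vinyl member and the acetyl member holds as far as the calculation tells them apart: in rising order of the barrier in electronic energy above the separated molecules at ωB97M-V/def2-TZVP//B3LYP-D3(BJ)/def2-SVP in the gas phase: the methyl member, -0.4 kcal/mol, and the ethyl member, -0.1 kcal/mol, and the vinyl member, 0.5 kcal/mol, about the same; the acetyl member, 5.5 kcal/mol.

How wide is the spread? Between the members the calculation finds a range of 5.9 kcal/mol between the lowest and the highest value of the barrier in electronic energy above the separated molecules at ωB97M-V/def2-TZVP//B3LYP-D3(BJ)/def2-SVP in the gas phase in the series. The same structures carry a second set of energies, with a range of 4.9 kcal/mol between the lowest and the highest value of the barrier in electronic energy above the separated molecules at B3LYP-D3(BJ)/def2-SVP in the gas phase in the series.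

What happens to the reaction energy across the four? In rising order of the reaction energy in electronic energy between the separate, relaxed molecules of the two sides at ωB97M-V/def2-TZVP//B3LYP-D3(BJ)/def2-SVP in the gas phase: the ethyl member, -86.7 kcal/mol; the methyl member, -85.4 kcal/mol; the vinyl member, -82.6 kcal/mol; the acetyl member, -72.6 kcal/mol.

Where do the two new bonds stand at the transition state? For C2-C4, in rising order of the length of C2-C4 at the transition state: the methyl member, 2.57 Å, and the acetyl member, 2.58 Å, and the ethyl member, 2.58 Å, about the same; the vinyl member, 2.67 Å. The optimised structures hold, for the other new bond, a C6-C1 distance of 2.46 Å at the transition state of the ethyl member and a C6-C1 distance of 2.33 Å at the transition state of the vinyl member. The remaining two hold a C6-C1 distance of 2.25 Å at the transition state of the acetyl member and a C6-C1 distance of 2.43 Å at the transition state of the methyl member.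

How far have these bonds come by that point? By bond order is meant the Wiberg bond order in the IAO basis, at B3LYP-D3(BJ)/def2-SVP. The transition state is early in all four members. Taken bond by bond, C2-C4 has made 15% of its change in bond order at the transition state of the ethyl member, and C6-C1 has made 20% of its change in bond order. C6-C1 and C2-C4 are about equally far along at the transition state of the ethyl member. The vinyl structure comes next: C2-C4 has made 14% of its change in bond order at the transition state of the vinyl member, while C6-C1 has made 24% of its change in bond order. In the acetyl structure, C2-C4 has made 18% of its change in bond order at the transition state of the acetyl member, and C6-C1 has made 29% of its change in bond order. That leaves the methyl structure, where C2-C4 has made 16% of its change in bond order at the transition state of the methyl member, and C6-C1 has made 22% of its change in bond order.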